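In the reaction as drawn, `[H]/N=[C:6](/C)[C:7](=[O:8])[CH:9]=C>>[O+:8]#[C-:7].[H]/N=[C:6](/C)[CH:9]=C`, the reacting atoms sit in the middle of an open chain: the ketone carbon C7, double-bonded to O8, carries C6 on one side and C9 on the other; C6 is an imine carbon with a methyl group and a nitrogen that bears one hydrogen, and C9 is an alkene carbon with one hydrogen and a methylene end. A carbon-carbon bond forms, two carbon-carbon bonds break and a carbon-oxygen double bond becomes a triple bond: this step and the other members of its class, steps that start from one molecule, taken from two public data sets and computed anew, share this pattern of bonds. For the class it counts which bonds change and which of them share an atom, nothing else in the molecule; no member has more than 10 non-hydrogen atoms. One molecule, the reactant `[H]/N=[C:6](/C)[C:7](=[O:8])[CH:9]=C`, gives two. C7-C6 breaks and C7-C9 breaks, which leaves C7 bonded to O8 alone. C7-O8 rises to a triple bond, and this pair of atoms is carbon monoxide, `[C-:7]#[O+:8]`, drawn with a formal negative charge on C7 and a formal positive charge on O8. At the saddle point C6, C7 and C9 form a three-membered ring, and O8 lies outside it. C6-C9 forms in the same step. In the second product, `[H]/N=[C:6](/C)[CH:9]=C`, this new single bond joins the imine carbon to the alkene carbon: C6 now bears the methyl group, the nitrogen and C9, and C9 bears its hydrogen, its methylene end and C6. Electronic energies in the gas phase, barriers from the minimum at the reactant end of the path; both levels on geometries from B3LYP-D3(BJ)/def2-SVP. This step's barrier reads 83.6 kcal/mol at M06-2X/def2-TZVP and 85.8 kcal/mol at ωB97M-V/def2-TZVP, a move by +2.2 kcal/mol. For that change the class's median is +1.3 kcal/mol over 37 steps computed alike; eight of ten lie between 0.0 kcal/mol and +2.0 kcal/mol; this step lies over the upper end of that span. Take the barrier at M06-2X/def2-TZVP of a next step computed alike and add the median of its class; the barrier at ωB97M-V/def2-TZVP should lie within 1.3 kcal/mol of that: eight of ten or more of the counted steps lay inside. This step's own barriers, 83.6 kcal/mol at M06-2X/def2-TZVP and 85.8 kcal/mol at ωB97M-V/def2-TZVP, differ by 2.2 kcal/mol; once the median is added the distance is 0.9 kcal/mol (the sum: 84.9 kcal/mol): within the allowance; the allowance is the longer of the span's two sides from the median, so a step beyond the end nearer the median can still lie within the allowance. This step is one of the 37 steps counted.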